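Read from the drawing of `O=C(C(F)(F)F)/[CH:4]=[S+:8]/[O-:2].FC(F)(F)[C:9]#[CH:3]>>O=C(C(F)(F)F)[C@@H:4]1[S:8][O:2][C:9](C(F)(F)F)=[CH:3]1`, C4 of the sulfine carries a carbonyl group with a trifluoromethyl group on it, and its other neighbour is S8, which bears O2. On the alkyne, C9 carries a trifluoromethyl group and C3 a hydrogen. Two bonds form, C4-C3 and O2-C9. C4-S8 drops to a single bond, and C3-C9, a triple bond in the alkyne, stands as a double bond in the product. In that product, C4, S8, O2, C9 and C3 make up a five-membered ring. The step drawn here, read from left to right, is a 1,3-dipolar cycloaddition of a sulfine (a thiocarbonyl oxide) to an alkyne. This sulfine has two forms, and this step starts from the one with the larger group on carbon across from the oxygen; its barrier and reaction energy count from that form alone.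

The saddle point and the minima on both sides were optimised at B3LYP-D3(BJ)/def2-SVP, and every other level discussed here is a single point on those geometries. At the saddle point the reacting atoms form a ring of five atoms, and the arrangement is s-cis: the oxygen of the carbonyl group on C4 lies on the same side of its bond to C4 as the double bond C4-S8. This discussion concerns that one saddle point and these levels alone. How high is the barrier over these structures, and what does each single point make of it?

As for the energies, what follows is electronic energy at B3LYP-D3(BJ)/def2-SVP in the gas phase, with each barrier counted from the separated molecules, wherever nothing else is named. The calculation gives a 10.5 kcal/mol barrier above the separated molecules, in electronic energy at B3LYP-D3(BJ)/def2-SVP in the gas phase. A first single point yields a 19.1 kcal/mol barrier above the separated molecules, in electronic energy at B3LYP-D3(BJ)/def2-TZVP//B3LYP-D3(BJ)/def2-SVP in the gas phase. A second one, with another functional and the same basis set, arrives at a 21.6 kcal/mol barrier above the separated molecules, in electronic energy at M06-2X/def2-TZVP//B3LYP-D3(BJ)/def2-SVP in the gas phase.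

What of the two ends of the step? The energy between them is computed as a -66.2 kcal/mol reaction energy between the separate, relaxed molecules of the two sides, in electronic energy at B3LYP-D3(BJ)/def2-SVP in the gas phase. The first single point has a -47.9 kcal/mol reaction energy between the separate, relaxed molecules of the two sides, in electronic energy at B3LYP-D3(BJ)/def2-TZVP//B3LYP-D3(BJ)/def2-SVP in the gas phase. The second has a -55.7 kcal/mol reaction energy between the separate, relaxed molecules of the two sides, in electronic energy at M06-2X/def2-TZVP//B3LYP-D3(BJ)/def2-SVP in the gas phase.

How far does the barrier of each single point lie from that of the level on which the geometries were found? In electronic energy in the gas phase, the change from B3LYP-D3(BJ)/def2-SVP to B3LYP-D3(BJ)/def2-TZVP//B3LYP-D3(BJ)/def2-SVP raises the barrier, counted from the separated molecules, by 8.6 kcal/mol. For the second single point, in electronic energy in the gas phase, the change from B3LYP-D3(BJ)/def2-SVP to M06-2X/def2-TZVP//B3LYP-D3(BJ)/def2-SVP raises the barrier, counted from the separated molecules, by 11.1 kcal/mol.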